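`CC(=O)[C:1]#[N+:6][O-:9].c1ccc([C:3]#[CH:4])nc1`

Five atoms make up the ring in which the bonds change at the saddle point: C1, N6 and O9 of one molecule, C3 and C4 of the other. The whole step is `CC(=O)[C:1]#[N+:6][O-:9].c1ccc([C:3]#[CH:4])nc1>>CC(=O)[c:1]1[n:6][o:9][cH:4][c:3]1-c1ccccn1`.

What does each molecule bring? In `CC(=O)[C:1]#[N+:6][O-:9]` an acetyl group sits on C1, C1 is drawn with a triple bond to N6, and N6 carries a formal positive charge next to the negative O9. In `c1ccc([C:3]#[CH:4])nc1` the triple bond C3-C4 has a pyridyl ring on C3 and a hydrogen on C4.

Which bonds have to be made? C1-C3 forms and O9-C4 forms, and these two new bonds close the ring of `CC(=O)[c:1]1[n:6][o:9][cH:4][c:3]1-c1ccccn1`. The acetyl group on C1 and the pyridyl ring on C3 end up on neighbouring ring atoms, while C4 keeps its hydrogen next to O9.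

From where is the climb to this saddle point counted, and on which structures? Throughout, barriers are counted from the separated molecules; unless something else is named they are given in electronic energy, in the gas phase, at B3LYP-D3(BJ)/def2-SVP. That is the level at which the saddle point and the minima on both sides were optimised; the two other levels are single points on those same structures.

How much of the barrier belongs to the level at which it is quoted? Two other levels are at hand, and they are taken by basis set, the one with the short name before the one with the long name.

What does the change to the level with the short basis name do? Here, set against B3LYP-D3(BJ)/def2-SVP, M06-2X/6-31G(d)//B3LYP-D3(BJ)/def2-SVP raises the barrier, counted from the separated molecules, by 2.8 kcal/mol, both in electronic energy in the gas phase.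

And the change to the level with the long basis name? For this one, set against B3LYP-D3(BJ)/def2-SVP, M06-2X/6-311+G(d,p)//B3LYP-D3(BJ)/def2-SVP raises the barrier, counted from the separated molecules, by 4.5 kcal/mol, both in electronic energy in the gas phase.

What are the barriers themselves? The geometry's own level has an 8.6 kcal/mol barrier in electronic energy above the separated molecules at B3LYP-D3(BJ)/def2-SVP in the gas phase. Next in the order of levels stands an 11.4 kcal/mol barrier in electronic energy above the separated molecules at M06-2X/6-31G(d)//B3LYP-D3(BJ)/def2-SVP in the gas phase. The remaining single point yields a 13.1 kcal/mol barrier in electronic energy above the separated molecules at M06-2X/6-311+G(d,p)//B3LYP-D3(BJ)/def2-SVP in the gas phase.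

How does the energy of the product side compare with that of the two separate reactants? The optimisation level finds a reaction energy of -86.3 kcal/mol in electronic energy between the separate, relaxed molecules of the two sides at B3LYP-D3(BJ)/def2-SVP in the gas phase. On the same structures the calculation gives a reaction energy of -93.8 kcal/mol in electronic energy between the separate, relaxed molecules of the two sides at M06-2X/6-31G(d)//B3LYP-D3(BJ)/def2-SVP in the gas phase. The third value is a reaction energy of -86.1 kcal/mol in electronic energy between the separate, relaxed molecules of the two sides at M06-2X/6-311+G(d,p)//B3LYP-D3(BJ)/def2-SVP in the gas phase.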